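`C=C/[CH:9]=[N+:2](\C)[CH2-:8].c1coc([C:7]#[CH:3])n1>>C=C[C@@H:9]1[N:2](C)[CH2:8][CH:3]=[C:7]1c1ncco1`

`C=C/[CH:9]=[N+:2](\C)[CH2-:8].COC(=O)C[C:7]#[CH:3]>>C=C[C@@H:9]1[N:2](C)[CH2:8][CH:3]=[C:7]1CC(=O)OC`

One class holds both reactions shown: taken from left to right as drawn, either one is a 1,3-dipolar cycloaddition of an azomethine ylide to an alkyne.

Same in both: the left-hand side holds the azomethine ylide, with a vinyl group on C9, a methyl group on N2, a formal plus charge on N2 and a formal minus charge on C8, plus a terminal alkyne whose C3 carries hydrogen. The oxazol-2-yl member and the (methoxycarbonyl)methyl member share all of that except the group on C7. The right-hand side of each is one molecule with a ring of five atoms: C9, N2, C8, C3, C7. New on the right are C9-C7 and C8-C3, and these two bonds close the ring. No drawn bond breaks outright. C9-N2 drops to a single bond. C7-C3, triple on the left, is a double bond on the right. The formal charges on N2 and C8 are gone.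

Now the one thing that differs. In the oxazol-2-yl member, the group is an oxazole ring, bonded to C7 through the ring carbon between its oxygen and nitrogen. In the (methoxycarbonyl)methyl member, a methylene carbon is bonded to C7, and the ester group sits on that methylene, one atom further off. On both sides the group stands on C7, itself an atom whose bonds change; on the right, C7 is the ring atom between C9 and C3.

What is compared throughout is the electronic reaction energy in the gas phase; reactants and products keep the structures optimised at B3LYP-D3(BJ)/def2-SVP, at whichever level their energy is computed; lower means further towards the negative; at 1.0 kcal/mol or less apart, two reaction energies are too close to call; both reaction energies are defined alike: the difference between the separate, relaxed molecules of the two sides, with the left-hand side subtracted.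

The oxazol-2-yl member has a reaction energy of -82.6 kcal/mol at B3LYP-D3(BJ)/def2-SVP, the (methoxycarbonyl)methyl member one of -80.4 kcal/mol; the difference comes to 2.2 kcal/mol, and the lower value belongs to the oxazol-2-yl member.

At ωB97M-V/def2-TZVP, -88.3 kcal/mol is computed as the reaction energy of the oxazol-2-yl member, -85.6 kcal/mol as that of the (methoxycarbonyl)methyl member; the two differ by 2.7 kcal/mol, with the oxazol-2-yl member the lower.

On paper, the (methoxycarbonyl)methyl member's reaction forwards and the oxazol-2-yl member's backwards add up to an exchange, whose energy is the (methoxycarbonyl)methyl member's reaction energy less the oxazol-2-yl member's.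

Between B3LYP-D3(BJ)/def2-SVP and ωB97M-V/def2-TZVP the shifts in reaction energy are -5.7 kcal/mol for the oxazol-2-yl member, -5.2 kcal/mol for the (methoxycarbonyl)methyl member; the difference between the two changes by 0.5 kcal/mol, from +2.2 kcal/mol to +2.7 kcal/mol.

Within the class (876 counted pairs from 582 reactions), the median sizes are 3.6 kcal/mol for the shift of a reaction energy and 0.9 kcal/mol for the change of a difference; in eight pairs out of ten the change stays at 2.0 kcal/mol or less; a lower member is named at B3LYP-D3(BJ)/def2-SVP in 763 pairs; at ωB97M-V/def2-TZVP that member stays lower in 737, gives way in 1, and the call is too close in 25; this pair was itself counted for the class.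

Given a further pair from this class, the difference at ωB97M-V/def2-TZVP can be put equal to the one at B3LYP-D3(BJ)/def2-SVP, a rule that is off by 2.0 kcal/mol or less eight times out of ten; the ranking is kept in 737 of 763 ranked pairs; a difference changes by 0.9 kcal/mol in the median, a reaction energy on its own shifts by 3.6 kcal/mol: at least twice as much; the 2.0 kcal/mol reflects how the differences scatter, not how accurate either level is.

This pair: a change of 0.5 kcal/mol in the difference, within the 2.0 kcal/mol that covers eight pairs in ten; the ranking is the same both times: the oxazol-2-yl member lies lower at B3LYP-D3(BJ)/def2-SVP and at ωB97M-V/def2-TZVP.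

How often such an estimate holds was counted on some computed cases of the class; for further cases it may hold less often.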